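Which bonds have to be made and broken in `C=C[C:1]#[N+:9][O-:5].CC(C)/[CH:3]=[CH:4]/[N+](=O)[O-]>>C=C[C:1]1=[N:9][O:5][C@H:3](C(C)C)[C@H:4]1[N+](=O)[O-]`, and how high is the barrier of this step?

The bonds to be made are C1-C4 and O5-C3, and the drawn structures show no bond between the reacting atoms broken outright. As drawn, from left to right, this step is a 1,3-dipolar cycloaddition of a nitrile oxide to an alkene.

Let us take the two molecules in turn. The left-hand molecule holds a chain of three reacting atoms, C1, N9 and O5. C1 is triply bonded to N9, N9 carries a positive formal charge, and O5, singly bonded to N9, carries a negative one. Beyond that chain, C1 bears a vinyl group, whose carbon-carbon double bond is drawn unchanged on both sides of the reaction.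

The right-hand molecule supplies the other two reacting atoms, C3 and C4, joined by a double bond. C3 bears an isopropyl group and one hydrogen, C4 bears a nitro group and one hydrogen, and those two groups are drawn trans across the double bond.

Now pair the ends. C1, the carbon of the chain, is joined to C4, the carbon with the nitro group. O5, the oxygen of the chain, is joined to C3, the carbon with the isopropyl group. C1-N9 is drawn triple on the left and double on the right, and C4-C3 drops to a single bond.

The product has a new ring of five atoms, made up of C1, N9, O5, C3 and C4. N9 and O5 carry no formal charges in it, and C3 and C4 are drawn as stereocentres.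

Both barriers are electronic energies in the gas phase, counted from the separated molecules, on geometries from B3LYP-D3(BJ)/def2-SVP. This step's barrier reads 6.5 kcal/mol at B3LYP-D3(BJ)/def2-SVP and 11.2 kcal/mol at ωB97M-V/def2-TZVP, a move by +4.7 kcal/mol. Its class, 1,453 steps computed alike, has a median of +4.9 kcal/mol for that change, with eight of ten from +3.8 kcal/mol to +5.7 kcal/mol: this step lies inside that span. Add the class's median to a barrier at B3LYP-D3(BJ)/def2-SVP: in eight of ten or more of these steps the sum lay within 1.1 kcal/mol of the barrier at ωB97M-V/def2-TZVP; on a next step of the class allow for as much. Tried on this step: 11.4 kcal/mol expected, 11.2 kcal/mol found at ωB97M-V/def2-TZVP: off by 0.2 kcal/mol, inside the allowance.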